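`C[C@:8]1(C2CC2)[CH2:5][CH:2]=[N:3]1>>C/[C:8](C1CC1)=[N:3]\[CH:2]=[CH2:5]`

`CC(=O)O[C@:8]1(C)[CH2:5][CH:2]=[N:3]1>>CC(=O)O/[C:8](C)=[N:3]/[CH:2]=[CH2:5]`

Each of the two reactions drawn here, read from left to right, is a four-electron ring opening of a 1-azetine.

Common to the cyclopropyl member and the acetoxy member is a reactant with a four-membered ring of three carbons and one nitrogen, which holds one carbon-nitrogen double bond. The ring runs from N3 through C2 and C5 to C8 and closes back on N3. N3 is double-bonded to C2, which carries one hydrogen; C5 is a methylene; C8 carries a methyl group in both members. In each reaction C5-C8 breaks and the ring opens. C2-N3 drops to a single bond, and N3-C8 and C5-C2 each rise to a double bond. The one group that is changed stands directly on C8, an atom that loses a bond: the cyclopropyl member has a cyclopropyl ring there, attached through one ring carbon, and the acetoxy member has an acetoxy group, attached through its single-bonded oxygen. Each product is an open-chain azadiene, with C5 as a terminal methylene and C8 bearing the methyl group and the changed group.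

The barriers are given at B3LYP-D3(BJ)/def2-SVP, in the gas phase, all of them; no structure is optimised anew for the other kind of energy: geometries and harmonic frequencies are those of B3LYP-D3(BJ)/def2-SVP; no lower barrier is named where the two lie within 1.0 kcal/mol; for either member a barrier is the height above the reactant at its lowest located minimum; a free energy here means 298.15 K and an ideal gas at 1 atm for every molecule.

In electronic energy, the cyclopropyl member has a barrier of 31.7 kcal/mol and the acetoxy member one of 28.8 kcal/mol, a gap of 2.9 kcal/mol with the acetoxy member as the lower.

The cyclopropyl member's barrier stands at 30.1 kcal/mol and the acetoxy member's at 27.4 kcal/mol in free energy; the gap is 2.7 kcal/mol, and the lower barrier is the acetoxy member's.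

Going from electronic energy to free energy, the barrier of the cyclopropyl member moves by -1.6 kcal/mol, that of the acetoxy member by -1.4 kcal/mol; the acetoxy member's barrier less the cyclopropyl member's makes a gap of -2.9 kcal/mol before the change and of -2.7 kcal/mol after, a move of 0.2 kcal/mol.

Over 399 counted pairs, made of 336 reactions of this class, a barrier's move has a median size of 1.6 kcal/mol, a gap's move one of 0.3 kcal/mol, and eight of ten gaps move by no more than 0.7 kcal/mol; among the 266 pairs with a called gap in electronic energy the order is the same in free energy for 251, the other way round for none and too close to call for 15; this pair is one of those counted.

Where a further pair of the class comes in, what the gap is in electronic energy serves as the estimate in free energy, and eight of ten stay within 0.7 kcal/mol of that; the barriers themselves move at least twice as far: 1.6 kcal/mol in the median against 0.3 kcal/mol; these numbers are on the change of the kind of energy alone, not on how true the harmonic treatment is.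

The gap of this pair moves by 0.2 kcal/mol, which lies within the 0.7 kcal/mol that covers eight cases of ten; and the order stands: the lower barrier is the acetoxy member's in electronic energy and in free energy.

How often such an estimate holds was counted on some computed cases of the class; for further cases it may hold less often.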